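`CC(C)(C)/[CH:1]=[N+:5](/C)[O-:6].C[CH:3]=[CH2:8]`

Five atoms make up the ring in which the bonds of this step change: C1, N5 and O6 in one molecule, C3 and C8 in the other. The reaction as drawn is `CC(C)(C)/[CH:1]=[N+:5](/C)[O-:6].C[CH:3]=[CH2:8]>>CC(C)(C)[C@H:1]1[N:5](C)[O:6][C@@H:3](C)[CH2:8]1`. As drawn, from left to right, this step is a 1,3-dipolar cycloaddition of a nitrone to an alkene.

On the left, C1 carries a tert-butyl group and one hydrogen and is joined by a double bond to N5. N5 bears a methyl group and O6, with a formal positive charge on N5 and a formal negative charge on O6. The other molecule is propene: C3 carries a methyl group and one hydrogen, C8 is a methylene end, and a double bond links the two. On the right stands a saturated ring of five atoms, in the sequence C1, N5, O6, C3, C8, with the tert-butyl group on C1, a methyl group on N5 and a methyl group on C3.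

Set against each other, the two sides show that two bonds form: C1-C8 and O6-C3. C1-N5 drops to a single bond. C8-C3 drops to a single bond. N5-O6 is drawn single on both sides. The transition state on this path is the exo one, with the methyl group on C3 as the reference group.

Energies and distances come from the calculation along the path. For the path, what follows is electronic energy at B3LYP-D3(BJ)/def2-SVP in the gas phase, with each barrier counted from the complex of the two partners, wherever nothing else is named. By bond order is meant the Wiberg bond order in the IAO basis. Along the path the bonds change in one stage.

The atoms to watch are the two pairs that have to meet, C1 with C8 and O6 with C3. 2% into the stretch of the path in which the bonds change, the electronic energy at B3LYP-D3(BJ)/def2-SVP in the gas phase stands at 8.5 kcal/mol above the complex of the two partners; C1-C8 is 2.78 Å long (bond order 0.05), O6-C3 is 2.64 Å long (0.05).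

How high is the barrier to closing this ring? The calculation arrives at a barrier that comes to 17.9 kcal/mol above the complex of the two partners, in electronic energy at B3LYP-D3(BJ)/def2-SVP in the gas phase. Beside it stands a barrier that comes to 21.3 kcal/mol above the complex of the two partners, in electronic energy at ωB97M-V/def2-TZVP//B3LYP-D3(BJ)/def2-SVP in the gas phase.

Where does the transition state lie? The transition state is reached at 48% of the stretch of the path in which the bonds change.

How far have the two forming bonds come there? Early or late is judged here by the bond orders: on average the two forming bonds have come 36% of their way at the transition state (early under 40%, late over 60%), which makes it early; the place on the way, in per cent of the stretch, is a second measure.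

For C1 with C8 and O6 with C3, 48% into the stretch of the path in which the bonds change, the electronic energy at B3LYP-D3(BJ)/def2-SVP in the gas phase stands at 17.9 kcal/mol above the complex of the two partners; C1-C8 is 2.22 Å long (bond order 0.38), O6-C3 is 2.18 Å long (0.31).

The path goes on beyond the point at 48% of that stretch: the energy there is still 42.9 kcal/mol above the minimum at the product end of the path. The calculation gives a -25.0 kcal/mol reaction energy between the minima at the two ends of the path, in electronic energy at B3LYP-D3(BJ)/def2-SVP in the gas phase.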